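Which alkene does this ring opening reach over the smaller barrier, the E-alkene or the Z-alkene?

Here is the starting ketone: `O=[C:4]1[CH:3]=[C:1](C(F)(F)F)[C@@H:5]1C1CC1`. Its main ring holds four carbons, one of them the ketone carbon. Now walk around that ring. C4 is the carbonyl carbon. C3 carries one hydrogen and is double-bonded to C1. C1 bears the trifluoromethyl group. C5 bears one hydrogen and the cyclopropyl group, and its bond to C4 closes the ring. C5 is also a stereocentre as drawn.

Two routes leave this one molecule. One route, to the E-alkene, runs `O=[C:4]1[CH:3]=[C:1](C(F)(F)F)[C@@H:5]1C1CC1>>O=[C:4]=[CH:3]/[C:1](C(F)(F)F)=[CH:5]\C1CC1`. The other, to the Z-alkene, runs `O=[C:4]1[CH:3]=[C:1](C(F)(F)F)[C@@H:5]1C1CC1>>O=[C:4]=[CH:3]/[C:1](C(F)(F)F)=[CH:5]/C1CC1`.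

Lay the two drawings side by side and the bookkeeping is the same. C4-C5 breaks. C4-C3 rises to a double bond, and C4 ends up double-bonded to both the oxygen and C3. C3-C1 drops to a single bond. C1-C5 rises to a double bond. The ring is gone and an open chain stands in its place, with the trifluoromethyl group on C1 and the cyclopropyl group on C5.

So the fork carries no difference in which bonds change. It lies in geometry alone: the new double bond between C1 and C5 belongs to the E-alkene on one path and to the Z-alkene on the other.

That leaves plain questions for the calculation. How high is the barrier on each path, counted from the one shared reactant? Where along its path does each transition state stand? Do the two transition states differ in how far C4-C5 has opened, or in the charges on C4 and C5? And how do the two products compare with the ring they came from?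

A word on the ground rules: the setting, unless another is named: electronic energy, ωB97M-V/def2-TZVP//B3LYP-D3(BJ)/def2-SVP, the gas phase, with a barrier measured from the reactant at its lowest located minimum. Bond orders are Wiberg bond orders in the IAO basis and charges are IAO charges, at B3LYP-D3(BJ)/def2-SVP.

Start with where each saddle point stands: the transition state is central in both paths.

Now the climb out of the shared reactant. For the two routes drawn above, going from the E-alkene path to the Z-alkene path lowers the barrier in electronic energy above the reactant at its lowest located minimum at ωB97M-V/def2-TZVP//B3LYP-D3(BJ)/def2-SVP in the gas phase by 4.6 kcal/mol, from 31.8 kcal/mol to 27.2 kcal/mol. On the question that opened this note, the Z-alkene path is favoured over the E-alkene path, of the paths computed.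

Do the saddle points part on how far the ring bond has opened, or on the charges at its two carbons? The two paths are about the same in the share of its change in bond order that C4-C5 has made, the charge on C4 and the charge on C5, all at the transition state.

Then the products against the starting ring: the reaction energy in electronic energy between the reactant and the product, each at its lowest located minimum at ωB97M-V/def2-TZVP//B3LYP-D3(BJ)/def2-SVP in the gas phase on the E-alkene path, -5.5 kcal/mol, is lower than that on the Z-alkene path, -2.5 kcal/mol.

A closing look at the barriers, taken from the optimised structures themselves: the barrier in electronic energy above the reactant at its lowest located minimum at B3LYP-D3(BJ)/def2-SVP in the gas phase on the Z-alkene path, 23.4 kcal/mol, is lower than that on the E-alkene path, 28.7 kcal/mol.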